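Given `O=[C:1]=[CH2:8].C=C=N[CH:9]=C>>C=C=N[C:9](=C)[C:1](=O)[CH3:8]`, what does it take to make C1-C9 and C8-H9 and to break C9-H9, and where does the barrier of this step stand among steps of its class? A class here gathers steps in which the same bonds change; in this step a carbon-carbon bond forms, a carbon-hydrogen bond forms, a carbon-hydrogen bond breaks and a carbon-carbon double bond becomes a single bond; its fellow members are steps that start from two molecules, from a public data set, recomputed here. For the class it counts which bonds change and which of them share an atom, nothing else in the molecules; no member has more than 10 non-hydrogen atoms.

The answer starts from the two molecules. The first, `[CH2:8]=[C:1]=O`, is ketene: C1 is its central carbon, joined by one double bond to the oxygen and by another to the methylene carbon C8, and it bears no hydrogen. C8 bears two hydrogens. The second, `C=C=N[CH:9]=C`, is a vinyl ketenimine. Its nitrogen stands between a cumulated pair of carbons with a methylene end and the vinyl group. C9 is the inner carbon of that vinyl group: it bears the nitrogen, the hydrogen H9 and, by a double bond, a methylene end. In this one step, both new bonds end on the ketene: C9-H9 breaks, C8-H9 forms, C1-C9 forms, and C8-C1 drops to a single bond. At the saddle point C1, C8, H9 and C9 form a ring of four atoms. The product has a new methyl group at C8 and a ketone carbon at C1, and C9 now bears an acetyl group where H9 stood.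

The geometries come from B3LYP-D3(BJ)/def2-SVP; the barriers, electronic energies in the gas phase, count from the separated molecules. This step's barrier reads 53.0 kcal/mol at B3LYP-D3(BJ)/def2-SVP and 59.1 kcal/mol at ωB97M-V/def2-TZVP, a move by +6.1 kcal/mol. In its class, 86 steps computed alike, the same change comes to +3.6 kcal/mol in the median and to between +1.1 kcal/mol and +5.8 kcal/mol in eight of ten: this step lies over the upper end of that span. What carries over to a next step computed alike is the barrier at B3LYP-D3(BJ)/def2-SVP plus the class's median, with an allowance of 2.5 kcal/mol, as an estimate of the barrier at ωB97M-V/def2-TZVP: of the steps counted, eight of ten or more bear that out. With nothing added this step's barriers at B3LYP-D3(BJ)/def2-SVP and at ωB97M-V/def2-TZVP lie 6.1 kcal/mol apart; adding the median gives 56.6 kcal/mol and leaves 2.5 kcal/mol: within the allowance; that allowance is the span's longer side from the median: a step can lie beyond the end nearer the median and within the allowance. This step belongs to the 86 steps counted.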